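Here is today's case, and I want you to read it from the left: `C[C:3]1=[N+:2]([O-:8])CCC1.CCOC[C:4]#[CH:6]>>CCOC[C:4]1=[CH:6][O:8][N:2]2CCC[C@:3]21C`.

Seeing this, the forecaster thought that C3 would be the awkward spot. What does C3 carry? It carries a methyl group and a ring carbon, and in the product it also holds N2 and C4, with no hydrogen left. The step drawn here, read from left to right, is a 1,3-dipolar cycloaddition of a nitrone to an alkyne. Partner A is `C[C:3]1=[N+:2]([O-:8])CCC1`, which bears N2, C3 and O8, and partner B is `[CH:6]#[C:4]COCC`, which bears C4 and C6. Read the drawing and you see that C3-C4 forms, O8-C6 forms, C3-N2 drops to a single bond and C4-C6 drops to a double bond. In the product, C3, C4, C6, O8 and N2 stand in a new ring of five atoms.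

How high should the barrier be? The forecaster reasoned that C4 would have a hard approach to C3, because C4 itself carries the methylene group of the ether. The ether oxygen, one carbon removed, was thought to pull only weakly on the triple bond. The forecaster judged the alkyne close to unactivated. It also reasoned that an alkyne would make a poorer partner than an alkene, because its pi bond would be bound more tightly. These features together should put the barrier above that of a simple nitrone with an activated alkene.

And the lengths? The forecaster reasoned that O8 would carry the largest orbital coefficient of the dipole and that C6, the terminal carbon, would be the easier one to reach. That pair should close further, and the C3 to C4 distance should stay the longer one. Where should the saddle point lie? The forecaster argued that two new bonds and a stable ring would make the step strongly exothermic. The saddle point should then lie toward the reactants, with both forming bonds still long.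

Now to the calculation. The level is ωB97M-V/def2-TZVP//B3LYP-D3(BJ)/def2-SVP in the gas phase, the energies are given in electronic energy and a barrier is counted from the separated molecules, unless something else is named. The optimised saddle point has a single imaginary frequency of 404i cm-1. What does bending the two partners cost? The electronic distortion energy of partner A at B3LYP-D3(BJ)/def2-SVP in the gas phase, 15.4 kcal/mol, is larger than that of partner B, 11.2 kcal/mol. Against that stands an electronic interaction energy of -17.5 kcal/mol between the two distorted partners at the transition state at B3LYP-D3(BJ)/def2-SVP in the gas phase. The 15.4 kcal/mol of electronic energy to distort partner A, the 11.2 kcal/mol of electronic energy to distort partner B and the electronic interaction energy of -17.5 kcal/mol between them add up to the barrier of 9.1 kcal/mol in electronic energy above the separated molecules at B3LYP-D3(BJ)/def2-SVP in the gas phase. Now the climb itself: the calculation arrives at a barrier of 13.7 kcal/mol at ωB97M-V/def2-TZVP//B3LYP-D3(BJ)/def2-SVP in the gas phase, in electronic energy, above the separated molecules. The blind forecast of 18.5 kcal/mol for the barrier in electronic energy above the separated molecules at ωB97M-V/def2-TZVP//B3LYP-D3(BJ)/def2-SVP in the gas phase lies 4.8 kcal/mol over the calculated value. And the far end of the path? Next comes a reaction energy of -48.7 kcal/mol at ωB97M-V/def2-TZVP//B3LYP-D3(BJ)/def2-SVP in the gas phase, in electronic energy, between the separate, relaxed molecules of the two sides.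

Turn to the geometry, and take the carbon-carbon contact. The optimised structure has C3-C4 measuring 2.25 Å at the transition state. The forecast of 2.30 Å for C3-C4 is 0.05 Å longer than the calculated value and counts as a hit. Across the ring you find O8-C6 measuring 2.02 Å. The forecast of 2.15 Å for O8-C6 is 0.13 Å longer than the calculated value and counts as a hit. For scale, the path ends with C3-C4 measuring 1.52 Å at the product end of the path and O8-C6 measuring 1.35 Å.

What about the electrons? Charges are IAO charges and bond orders are Wiberg bond orders in the IAO basis, at B3LYP-D3(BJ)/def2-SVP. Charge moves between the partners: partner A has given up 0.09 e of charge at the transition state, and partner B has taken up 0.09 e of charge at the transition state. As for the frontier orbitals, the gap from the HOMO of partner B to the LUMO of partner A at B3LYP-D3(BJ)/def2-SVP, 7.1 eV, is larger than the gap from the HOMO of partner A to the LUMO of partner B at B3LYP-D3(BJ)/def2-SVP, 6.1 eV.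

How far along are the bonds? The new ones show a bond order of 0.31 for C3-C4 at the transition state and a bond order of 0.37 for O8-C6. Elsewhere in the ring you read a bond order of 1.34 for C3-N2, a bond order of 2.45 for C4-C6 and a bond order of 1.21 for N2-O8. Along the path the bonds change in one stage, with a synchronicity of 0.98 at the transition state. The two forming bonds have made 32% of their change in bond order on average at the transition state. The blind forecast that the transition state would be early holds: the transition state is early.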